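A: Start with the drawn reactant, `[NH2:4][c:6]1[cH:3][cH:1][nH]c1O`. It is a five-membered ring holding one nitrogen. C6 carries the amino group, whose nitrogen is N4, and H4 sits on N4. The ring carbon on the other side of C6 bears the hydroxyl group. C3 is the unsubstituted ring carbon next to C6, and C1 lies between C3 and the ring nitrogen.

B: And the product?

A: The product is drawn as `[NH-:4][C:6]1=C(O)N[CH+:1][CH2:3]1`. H4 has gone over to C3: N4-H4 breaks and C3-H4 forms. As drawn, N4 ends with a formal negative charge and C1 with a formal positive one, and C3 now holds two hydrogens.

B: What would one make of that from the structures alone?

A: The forecaster reasoned that H4 would have to bridge N4 and C3 across C6 at a sharp angle, with neither partial bond well aligned. It reasoned that the reactant's cyclic conjugation would be given up and that separated charges would find no support from a surrounding medium. A very costly climb was therefore expected.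

B: And the place of the saddle point?

A: The forecaster inferred that a product lying so high should bring a late transition state. It also expected N4-H4 to be largely cleaved before C3-H4 was substantially made. The forecaster thought that no plateau or separate rearrangement would come afterwards, so it expected a single stage.

B: Then let us walk the path. Conventions, please.

A: For the energies, what follows is electronic energy at B3LYP-D3(BJ)/def2-SVP in the gas phase wherever nothing else is named, with each barrier counted from the minimum at the reactant end of the path. For the bonds, by bond order is meant the Wiberg bond order in the IAO basis, by charge the IAO charge.

B: Where does H4 stand at the start of the stretch?

A: Look at its distances to N4 and to C3: 2% into the stretch of the path in which the bonds change, the electronic energy at B3LYP-D3(BJ)/def2-SVP in the gas phase stands at 51.1 kcal/mol above the minimum at the reactant end of the path; C3-H4 is 1.85 Å long (bond order 0.04), N4-H4 is 1.05 Å long (0.85).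

B: Now the top of the profile. How high is it?

A: The path's own summit gives a barrier in electronic energy above the minimum at the reactant end of the path at B3LYP-D3(BJ)/def2-SVP in the gas phase that comes to 94.0 kcal/mol. A single-point energy on the same geometries yields a barrier in electronic energy above the minimum at the reactant end of the path at ωB97M-V/def2-TZVP//B3LYP-D3(BJ)/def2-SVP in the gas phase that comes to 98.5 kcal/mol.

B: Set that against the estimate.

A: The blind forecast of 70.0 kcal/mol for the barrier in electronic energy above the minimum at the reactant end of the path at B3LYP-D3(BJ)/def2-SVP in the gas phase lies 24.0 kcal/mol under the calculated value.

B: Where on the stretch does the summit lie?

A: By the computed progress of the bonds, the transition state lies at 51% of the stretch of the path in which the bonds change. On its character: the blind forecast that the transition state would be late does not hold: judged by how far the bond changes have come, the transition state is central.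

B: Past the summit, which atom is H4 tied to?

A: Watch the same two distances again: 73% into the stretch of the path in which the bonds change, the electronic energy at B3LYP-D3(BJ)/def2-SVP in the gas phase stands at 85.5 kcal/mol above the minimum at the reactant end of the path; C3-H4 is 1.22 Å long (bond order 0.72), N4-H4 is 1.71 Å long (0.15).

B: How do the two bonds to H4 pace themselves?

A: Each has its own midpoint. N4-H4 reaches half of its change at 45% of the stretch of the path in which the bonds change. C3-H4 reaches half of its change at 50% of that stretch.

B: Now the sequence.

A: The blind forecast that N4-H4 would change before C3-H4 along the path stays open: the calculation does not settle it.

B: What remains is the shape of the path.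

A: As to that, the forecast that the path would run in one stage holds: the path runs in one stage.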